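`Fc1cc(F)cc([C:4]#[N+:3][CH2-:9])c1.Fc1cc(F)cc([C:6]#[N:7])c1`

Note to self: start at the reacting atoms. Each partner has the same aryl group on its reacting carbon, a phenyl ring with a fluorine at each of the two meta positions, bonded to C4 in `[CH2-:9][N+:3]#[C:4]c1cc(F)cc(F)c1` and to C6 in `[N:7]#[C:6]c1cc(F)cc(F)c1`. Next to C4 stands N3, joined to it by a triple bond and carrying a formal plus charge. Next to N3 comes C9, a methylene end with two hydrogens and a formal minus charge, which leaves the molecule neutral overall. In the second molecule, the neighbour of C6 is N7, the cyano nitrogen, triple-bonded to C6 and bearing nothing else. Neither C4 nor C6 carries a hydrogen, and C9 is the one reacting atom that does. The whole step, with labels: `Fc1cc(F)cc([C:4]#[N+:3][CH2-:9])c1.Fc1cc(F)cc([C:6]#[N:7])c1>>Fc1cc(F)cc([C:4]2=[N:3][CH2:9][N:7]=[C:6]2c2cc(F)cc(F)c2)c1`. As drawn, from left to right, this step is a 1,3-dipolar cycloaddition of a nitrile ylide to a cyano group.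

Two bonds form. C4-C6 forms between the two aryl-bearing carbons, and C9-N7 forms between the methylene end and the cyano nitrogen. C6-N7 drops to a double bond. New in the product is a neutral five-membered ring of three carbons and two nitrogens. In that ring C4 now bears a double bond to N3, C9 is now bonded to both nitrogens, and N3 and C9 have lost their formal charges.

In this class two molecules meet at the saddle point; level, geometries and harmonic frequencies: B3LYP-D3(BJ)/def2-SVP; ideal gases, 298.15 K, 1 atm each; barriers count from the separated molecules. The Gibbs free energy of activation is the electronic barrier plus the changes in zero-point energy and thermal enthalpy, plus the entropy term, which is minus the temperature times the change in entropy. This step's barrier goes from 2.9 kcal/mol in electronic energy to 16.0 kcal/mol in free energy: by +13.1 kcal/mol. Two molecules become one unit at the saddle point, so free motion turns into vibration: the entropy term alone comes to +12.4 kcal/mol. Among 34 steps of this class the correction runs from +12.7 kcal/mol to +14.2 kcal/mol in four cases of five, with +13.3 kcal/mol as its median; the step told here lies inside that range. For a further step of the class: its electronic barrier plus 13.3 kcal/mol, margin 0.9 kcal/mol: enough in at least four of five counted steps. For this step the sum is 16.2 kcal/mol, the computed barrier 16.0 kcal/mol: a gap of 0.2 kcal/mol, inside the margin.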